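What does exchanging one group do to the barrier of the ring opening `COC(=O)c1ccc([C:7]2=[CH:8][O:6][C:1]2(C)C)cc1>>COC(=O)c1ccc([C:7]([CH:8]=[O:6])=[C:1](C)C)cc1`?

The partner reaction is `C[C:1]1(C)[O:6][CH:8]=[C:7]1C=O>>C[C:1](C)=[C:7](C=O)[CH:8]=[O:6]`. Each reactant holds a ring of four atoms, three carbons and one oxygen. C1 carries two methyl groups, O6 links C1 to C8, and C8 carries one hydrogen and is double-bonded to C7. C7 closes the ring back to C1 and carries the group that varies: 4-(methoxycarbonyl)phenyl in the one member, formyl in the other. Everything else is the same in both drawings.

Where does the change sit relative to the reacting atoms? One bond breaks in the drawing, O6-C1. In the same step C7-C1 rises to a double bond, O6-C8 rises to a double bond, and C8-C7 drops to a single bond. The varied group stands on C7, a carbon that keeps both of its ring neighbours, directly next to C1, the atom that parts from O6.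

How high is the barrier in each member, and what does the exchange do to it? For the energies, what follows is electronic energy at ωB97M-V/def2-TZVP on geometries from B3LYP-D3(BJ)/def2-SVP in the gas phase wherever nothing else is named, with each barrier counted from the reactant at its lowest located minimum. Going from the 4-(methoxycarbonyl)phenyl member to the formyl member lowers the barrier in electronic energy above the reactant at its lowest located minimum at ωB97M-V/def2-TZVP//B3LYP-D3(BJ)/def2-SVP in the gas phase by 5.2 kcal/mol, from 27.8 kcal/mol to 22.6 kcal/mol.

Where does the saddle point sit on the path in each member? That question goes by the bond orders, and the bond orders are of Wiberg's kind, in the IAO basis, at B3LYP-D3(BJ)/def2-SVP. The transition state of the 4-(methoxycarbonyl)phenyl member is central, while the transition state of the formyl member is late.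

Which bond is next? The one bond that breaks starts at C1, the neighbour of C7. The bond to ask about is O6-C1. How far has it travelled from reactant toward product at each saddle point? The share of its change in bond order that O6-C1 has made at the transition state of the 4-(methoxycarbonyl)phenyl member, 60%, and that at the transition state of the formyl member, 62%, are about the same.

Where does each step end? In both products C8 and O6 make up a formyl group on C7, and C7 is double-bonded to C1, with the varied group still in place. The formyl member thus ends with two formyl groups on C7. Comparing the two open products with their rings, the reaction energy in electronic energy between the separate, relaxed molecules of the two sides at ωB97M-V/def2-TZVP//B3LYP-D3(BJ)/def2-SVP in the gas phase for the formyl member, -14.6 kcal/mol, is higher than that for the 4-(methoxycarbonyl)phenyl member, -16.0 kcal/mol.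

One question remains: how do the two barriers compare on the method that produced the geometries? The barrier in electronic energy above the reactant at its lowest located minimum at B3LYP-D3(BJ)/def2-SVP in the gas phase for the formyl member, 18.9 kcal/mol, is lower than that for the 4-(methoxycarbonyl)phenyl member, 24.0 kcal/mol.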